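The structures of this case are drawn as `CCC[C:3]#[N+:4][S-:2].c1cc([CH:5]=[CH2:8])co1>>CCC[C:3]1=[N:4][S:2][C@@H:5](c2ccoc2)[CH2:8]1`. On the left, an unbranched propyl group sits on C3, and C3-N4 is drawn as a triple bond. N4 carries a formal positive charge and is bonded to S2, which carries a formal negative charge and has no other neighbour. In the other partner, C5 and C8 are the two ends of a carbon-carbon double bond. C8 is a methylene end with only hydrogen on it, while C5 bears one hydrogen and a furan ring, attached through a ring carbon that is not bonded to the ring oxygen. On the right, C3 is bonded to C8 and S2 to C5, so two new bonds form. C8-C5 drops to a single bond, and C3-N4 is drawn as a double bond. The product is a five-membered ring holding one nitrogen and one sulfur, with the propyl group on C3 and the furan ring on C5, and it carries no formal charges.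

The step drawn here, read from left to right, is a 1,3-dipolar cycloaddition of a nitrile sulfide to an alkene.

The saddle point of this step was located at B3LYP-D3(BJ)/def2-SVP, and the minima on both sides were optimised there as well. PBE0-D3(BJ)/def2-SVP and PBE0-D3(BJ)/def2-TZVP enter as single points on those geometries. The comparison concerns this one saddle point and passes no verdict on the levels. How high is the barrier to forming C3-C8 and S2-C5? What does each change of level do to that number? And what energy separates the two sides of the reaction?

Barriers are counted from the separated molecules; unless something else is named they are given in electronic energy, in the gas phase, at B3LYP-D3(BJ)/def2-SVP. Consider the change of functional alone, with the basis set kept. Going from B3LYP-D3(BJ)/def2-SVP to PBE0-D3(BJ)/def2-SVP//B3LYP-D3(BJ)/def2-SVP, in electronic energy in the gas phase, moves the barrier, counted from the separated molecules, by 0.4 kcal/mol, which counts as about the same. The remaining level keeps that functional and exchanges the basis set as well. Going from B3LYP-D3(BJ)/def2-SVP to PBE0-D3(BJ)/def2-TZVP//B3LYP-D3(BJ)/def2-SVP, in electronic energy in the gas phase, raises the barrier, counted from the separated molecules, by 1.7 kcal/mol. As for the barriers themselves, on the geometries optimised at B3LYP-D3(BJ)/def2-SVP, the saddle point's and those of the minima on both sides, the barrier in electronic energy above the separated molecules in the gas phase comes to 3.7 kcal/mol at B3LYP-D3(BJ)/def2-SVP, 3.3 kcal/mol at PBE0-D3(BJ)/def2-SVP and 5.5 kcal/mol at PBE0-D3(BJ)/def2-TZVP.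

The last open question concerns the two ends of the step, the open partners on one side and the ring on the other. The calculation arrives at a reaction energy in electronic energy between the separate, relaxed molecules of the two sides at B3LYP-D3(BJ)/def2-SVP in the gas phase that comes to -41.4 kcal/mol. Next in the same order of levels comes a reaction energy in electronic energy between the separate, relaxed molecules of the two sides at PBE0-D3(BJ)/def2-SVP//B3LYP-D3(BJ)/def2-SVP in the gas phase that comes to -50.6 kcal/mol. The third entry is a reaction energy in electronic energy between the separate, relaxed molecules of the two sides at PBE0-D3(BJ)/def2-TZVP//B3LYP-D3(BJ)/def2-SVP in the gas phase that comes to -48.3 kcal/mol.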